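`Fc1ccccc1[C:7]#[N+:9][S-:6].CO[CH:2]=[CH2:5]>>CO[C@@H:2]1[C:7](c2ccccc2F)=[N:9][S:6][CH2:5]1`

`Clc1ccc([C:7]#[N+:9][S-:6])cc1.CO[CH:2]=[CH2:5]>>CO[C@H:2]1[C:7](c2ccc(Cl)cc2)=[N:9][S:6][CH2:5]1`

The pair shown is made of two reactions of a single class: from left to right as drawn, a 1,3-dipolar cycloaddition of a nitrile sulfide to an alkene each time.

The 2-fluorophenyl member and the 4-chlorophenyl member share one alkene, in which C2 carries a methoxy group and the methylene end C5 is double-bonded to C2. On the left-hand side, this alkene stands beside an aryl nitrile sulfide: C7 is triple-bonded to N9, which bears a formal positive charge, and N9 is bonded to S6, which bears a formal negative charge. The right-hand side holds a single molecule with no formal charges, a five-membered ring of C2, C7, N9, S6 and C5. This ring has two bonds that the left-hand side lacks, C7-C2 and S6-C5. C2-C5 drops to a single bond, and C7-N9, triple on the left-hand side, is double on the right-hand side. The group that is changed is the aryl group on C7, and on both sides of each reaction it sits directly on that atom, whose bonds change. Each halogen stands further off. In the 2-fluorophenyl member, fluorine sits on the benzene ring carbon next to the one bonded to C7. In the 4-chlorophenyl member, chlorine sits on the benzene ring carbon opposite the one bonded to C7.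

In the solvent model no structure is relaxed again: reactants and products stand as optimised in the gas phase; for both members the reaction energy is taken between the separate, relaxed molecules of the two sides, right-hand side less left-hand side; a difference of 1.0 kcal/mol or less is too close to call; above that, the lower reaction energy is the more negative or less positive one; neither the kind of energy nor the level changes: each number is an electronic reaction energy at B3LYP-D3(BJ)/def2-SVP.

In the gas phase the 2-fluorophenyl member shows a reaction energy of -38.5 kcal/mol, the 4-chlorophenyl member one of -40.3 kcal/mol; the two differ by 1.8 kcal/mol, with the 4-chlorophenyl member the lower.

For the reaction energy in a conductor-like polarizable continuum model of acetonitrile the calculation returns -36.8 kcal/mol for the 2-fluorophenyl member and -38.0 kcal/mol for the 4-chlorophenyl member: a difference of 1.2 kcal/mol, and the 4-chlorophenyl member lies lower.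

Run the 4-chlorophenyl member's reaction forwards and the 2-fluorophenyl member's backwards, on paper: the energy of that exchange is the 4-chlorophenyl member's reaction energy less the 2-fluorophenyl member's.

As the medium changes, the 2-fluorophenyl member's reaction energy shifts by +1.7 kcal/mol, the 4-chlorophenyl member's by +2.3 kcal/mol; that takes the difference from -1.8 kcal/mol to -1.2 kcal/mol: a change of 0.6 kcal/mol.

Within the class (1,131 counted pairs from 621 reactions), 0.8 kcal/mol is the median size of a difference's change, 2.7 kcal/mol that of a reaction energy's shift; in eight pairs out of ten the change is 1.6 kcal/mol or less; a lower member can be named in the gas phase in 879 pairs: in the conductor-like model of acetonitrile the same member is lower in 811, the other in 2, and the call is too close in 66; that count includes this pair.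

If the pair is a new one of this class, no correction is applied: the difference in the gas phase is taken over in the conductor-like model of acetonitrile, and eight times out of ten that misses by 1.6 kcal/mol or less; in 811 of the 879 ranked pairs the lower member stays the same; one reaction energy alone shifts by 2.7 kcal/mol in the median, at least double the 0.8 kcal/mol of a difference; the accuracy of the continuum model is not what these counts test.

The rule, applied to this pair, misses by 0.6 kcal/mol, within the 1.6 kcal/mol allowed; the ranking is the same both times: the 4-chlorophenyl member lies lower in the gas phase and in the conductor-like model of acetonitrile.

How often such an estimate holds was counted on some computed cases of the class; for further cases it may hold less often.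

The gas-phase reaction energies are better taken from ωB97M-V/def2-TZVP, which on the same geometries gives -46.9 kcal/mol for the 2-fluorophenyl member and -48.2 kcal/mol for the 4-chlorophenyl member.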